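`Br/[CH:7]=[CH:6]/[CH:2]=[CH2:9].O=C1C=C(Cl)C(=O)[CH:5]=[CH:8]1`

Student: How much does the barrier of this cycloaddition depend on the level at which I quote it?

Tutor: Start with the bonds. C9-C5 forms and C7-C8 forms; these are the two new single bonds between the diene `Br/[CH:7]=[CH:6]/[CH:2]=[CH2:9]` and the quinone `O=C1C=C(Cl)C(=O)[CH:5]=[CH:8]1`. Within the diene, C9-C2 drops to a single bond, C6-C7 drops to a single bond, and C2-C6 rises to a double bond. In the quinone, C5-C8 drops to a single bond. C7 carries the bromine, and C5 and C8 belong to the ring double bond that bears only hydrogens, while the chlorine stands on the other one. The product is `O=C1C=C(Cl)C(=O)[C@@H:5]2[CH2:9][CH:2]=[CH:6][C@@H:7](Br)[C@H:8]12`. At the saddle point the reacting atoms C9, C2, C6, C7, C8 and C5 form a ring of six atoms, and the approach is exo.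

The saddle point and the minima on both sides were optimised at B3LYP-D3(BJ)/def2-SVP in the gas phase; every other level is a single point on those structures. A convention comes before any energy: unless something else is named, an energy here is an electronic energy at B3LYP-D3(BJ)/def2-SVP in the gas phase, and a barrier is counted from the separated molecules.

Two questions are open. What does going to each of the other three levels do to the barrier? And how high is the barrier at each of them?

The shifts come ahead of the barriers, one level at a time. Set against B3LYP-D3(BJ)/def2-SVP, M06-2X/def2-TZVP//B3LYP-D3(BJ)/def2-SVP raises the barrier, counted from the separated molecules, by 6.4 kcal/mol, both in electronic energy in the gas phase. Next in line, set against B3LYP-D3(BJ)/def2-SVP, PBE0-D3(BJ)/def2-TZVP//B3LYP-D3(BJ)/def2-SVP moves the barrier, counted from the separated molecules, by 0.9 kcal/mol, which counts as about the same, both in electronic energy in the gas phase. For the remaining one, set against B3LYP-D3(BJ)/def2-SVP, ωB97M-V/def2-TZVP//B3LYP-D3(BJ)/def2-SVP raises the barrier, counted from the separated molecules, by 7.1 kcal/mol, both in electronic energy in the gas phase.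

Now the barriers themselves, in that order of levels. The geometry's own level yields a barrier in electronic energy above the separated molecules at B3LYP-D3(BJ)/def2-SVP in the gas phase that comes to 10.2 kcal/mol. The single point that comes next has a barrier in electronic energy above the separated molecules at M06-2X/def2-TZVP//B3LYP-D3(BJ)/def2-SVP in the gas phase that comes to 16.6 kcal/mol. After it stands a barrier in electronic energy above the separated molecules at PBE0-D3(BJ)/def2-TZVP//B3LYP-D3(BJ)/def2-SVP in the gas phase that comes to 11.1 kcal/mol. The calculation closes the series with a barrier in electronic energy above the separated molecules at ωB97M-V/def2-TZVP//B3LYP-D3(BJ)/def2-SVP in the gas phase that comes to 17.3 kcal/mol.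

What about the energy of the whole step, from the two molecules to the bicyclic product? For the optimisation level the result is a reaction energy of -45.3 kcal/mol in electronic energy between the separate, relaxed molecules of the two sides at B3LYP-D3(BJ)/def2-SVP in the gas phase. Then comes a reaction energy of -43.5 kcal/mol in electronic energy between the separate, relaxed molecules of the two sides at M06-2X/def2-TZVP//B3LYP-D3(BJ)/def2-SVP in the gas phase. The third entry is a reaction energy of -48.2 kcal/mol in electronic energy between the separate, relaxed molecules of the two sides at PBE0-D3(BJ)/def2-TZVP//B3LYP-D3(BJ)/def2-SVP in the gas phase. The series ends with a reaction energy of -46.5 kcal/mol in electronic energy between the separate, relaxed molecules of the two sides at ωB97M-V/def2-TZVP//B3LYP-D3(BJ)/def2-SVP in the gas phase.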